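`COC/[CH:2]=[CH:6]/[CH:7]=[CH2:3].O=C1OC(=O)[CH:5]=[CH:1]1`

The question is what exchanging the methyl group on C2 of the diene for a methoxymethyl group does to the endo cycloaddition with the anhydride `O=C1[CH:1]=[CH:5]C(=O)O1`.

The structures settle where the change sits. In `[CH2:3]=[CH:7]/[CH:6]=[CH:2]/COC` the methoxymethyl group stands on C2, and in `[CH2:3]=[CH:7]/[CH:6]=[CH:2]/C` the methyl group stands on the same atom. C2 is a terminus of the diene and thus a reacting atom. In the methoxymethyl group an ether oxygen stands one carbon away from C2. The other terminus, C3, is a methylene end that carries no group. C1 and C5 are the two alkene carbons of the anhydride, and each is bonded to a carbonyl carbon. C2-C5 forms at the substituted end and C3-C1 forms at the methylene end, closing a six-membered ring. Both transition states are endo, with the reacting atoms in a ring of six.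

The forecaster reasoned that the oxygen would pull electron density away from C2 inductively and leave the diene slightly less nucleophilic than with methyl. That penalty was expected to be weak. The forecaster argued that the ether chain would be held near the anhydride ring in the endo transition state. Dispersion contacts with the carbonyl groups should stabilise that transition state, and the oxygen lone pairs should add an electrostatic bonus near a carbonyl carbon. The forecaster concluded that this gain would slightly outweigh the penalty. It expected the methoxymethyl member to have the lower barrier. The forecaster guessed a definite size for the gap between the two barriers as well.

The level is ωB97M-V/def2-TZVP//B3LYP-D3(BJ)/def2-SVP in the gas phase and the energies are given in electronic energy, unless something else is named; a barrier is counted from the separated molecules. The blind forecast that the methoxymethyl member would have the lower barrier holds: the barrier in electronic energy above the separated molecules at ωB97M-V/def2-TZVP//B3LYP-D3(BJ)/def2-SVP in the gas phase for the methoxymethyl member, 9.1 kcal/mol, is lower than that for the methyl member, 11.1 kcal/mol. As for the size of the gap, the blind forecast of 1.2 kcal/mol for the gap by which the methoxymethyl member would lie below the other, both barriers taken in electronic energy above the separated molecules at ωB97M-V/def2-TZVP//B3LYP-D3(BJ)/def2-SVP in the gas phase, came out 0.8 kcal/mol too small, which counts as a hit. In the calculation, the barrier in electronic energy above the separated molecules at ωB97M-V/def2-TZVP//B3LYP-D3(BJ)/def2-SVP in the gas phase of the methoxymethyl member lies 2.0 kcal/mol below that of the methyl member.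

The exchange was made on C2, and the bond to ask about is therefore the one that forms there, read beside its partner at the methylene end. C2-C5 at the transition state of the methoxymethyl member, 2.30 Å, is longer than C3-C1, 2.21 Å. For the other member, C3-C1 at the transition state of the methyl member, 2.18 Å, is shorter than C2-C5, 2.33 Å.

The next question is how far the bonds have changed. The bond orders are of Wiberg's kind, in the IAO basis, at B3LYP-D3(BJ)/def2-SVP. The two members are about the same in the C3-C1 distance, the C2-C5 distance, the mean share of their change in bond order that the two forming bonds have made and the synchronicity, all at the transition state. As for the position on the path, the transition state is early in both members.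

The step ends in the bicyclic products `COC[C@H]1C=CC[C@H]2C(=O)OC(=O)[C@@H]12` and `C[C@@H]1C=CC[C@@H]2C(=O)OC(=O)[C@H]12`. Between these two, the reaction energy in electronic energy between the separate, relaxed molecules of the two sides at ωB97M-V/def2-TZVP//B3LYP-D3(BJ)/def2-SVP in the gas phase for the methoxymethyl member, -49.2 kcal/mol, is lower than that for the methyl member, -45.3 kcal/mol. Finally, the barrier in electronic energy above the separated molecules at B3LYP-D3(BJ)/def2-SVP in the gas phase for the methyl member, 4.1 kcal/mol, is higher than that for the methoxymethyl member, 1.4 kcal/mol.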